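We start with `O=[CH:3][CH:6]=[O:5]` on the board: two aldehyde groups joined carbon to carbon, each carbon carrying one hydrogen and one doubly bonded oxygen. On the other side stand `[O+:5]#[C-:6]` and `O=[CH2:3]`, carbon monoxide and formaldehyde. The drawing asks for three events: C3-C6 breaks, C6-H6 breaks, C3-H6 forms. In the calculation, at the product end of the path the product molecules lie side by side in one complex.

Bond by bond, the Wiberg order (IAO basis, at B3LYP-D3(BJ)/def2-SVP) at the reactant end of the path, then at the transition state, then at the product end: C3-H6 0.01, 0.04, 0.91; C6-H6 0.90, 0.86, 0.00; C3-C6 0.92, 0.50, 0.00; C6-O5 1.97, 2.15, 2.52. Over the bonds that form or break (C3-H6, C6-H6 and C3-C6), and not over those that only change their order, the synchronicity at the transition state comes to 0.20; at 1 all of them would have gone through the same share of their change in bond order. The hydrogen H6 sits on one aldehyde carbon in the reactant and on the neighbouring aldehyde carbon in formaldehyde, and C3-H6 makes up 94% of the stretching of the three forming and breaking bonds in the transition state's imaginary mode (1463i cm-1): the largest share.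

Again reactant end, transition state, product end of the path: the named atoms' IAO charges, at B3LYP-D3(BJ)/def2-SVP, in e: O5 -0.30, -0.20, -0.17; C6 0.21, 0.15, 0.16; H6 0.09, 0.26, 0.10; C3 0.21, 0.02, 0.15. H6 is the aldehyde hydrogen that changes its carbon, and C3 is the carbonyl carbon that receives it and stays in formaldehyde with its own oxygen and its own hydrogen. For these two atoms the computed charges show that H6 is more positive at the transition state than at either end of the path: by 0.17 e than at the reactant end, by 0.16 e than at the product end; C3 is more negative at the transition state than at either end of the path: by 0.19 e than at the reactant end, by 0.13 e than at the product end. Two of the changing bonds end at H6, namely its old bond to the carbon of the departing carbon monoxide and its new bond to the formaldehyde carbon; two end at C3 as well, the central carbon-carbon bond and the new bond to hydrogen. Reactant end of the path, transition state, product end: in that order, the sum of the Wiberg orders of the changing bonds that end at one atom: H6 (C3-H6 and C6-H6): 0.91, 0.90, 0.91, all three within 0.10 of each other; C3 (C3-H6 and C3-C6): 0.93, 0.54, 0.91, the transition state's the lowest of the three. Lowest at the transition state, by 0.10 or more against both ends, in 84, neither lowest nor highest by that much in 15, highest in 1: that is how the sum of the orders of an atom's changing bonds stands in every 100 labelled carbon and hydrogen atoms, in the steps computed for this set as this one was, that have two or more such bonds and are more positive at the transition state than at either end of the path; H6 is among the 15 in which it is neither. For the passage of H6 across the three-membered ring of C3, C6 and H6, we find a barrier in electronic energy above the minimum at the reactant end of the path at ωB97M-V/def2-TZVP//B3LYP-D3(BJ)/def2-SVP in the gas phase that comes to 78.4 kcal/mol.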